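In `CC[C:7](=[O:6])/[C:1](C(=O)C(F)(F)F)=[C:3](/C)[O:5][SiH3:8]>>CC/[C:7]([O:6][SiH3:8])=[C:1](\C(=O)C(F)(F)F)[C:3](C)=[O:5]`, the silyl group sits on O5, the oxygen attached to C3, and C3 also bears a methyl group. C3 is drawn double to C1, which bears a trifluoroacetyl group. C1 is also bonded to C7, which bears an ethyl group and is drawn double to O6. As drawn, from left to right, this step is a 1,5-shift of a silyl group between the two oxygens of a silyl enol ether of a 1,3-dicarbonyl compound. As drawn, O6-Si8 forms, O5-Si8 breaks, C7-C1 rises to a double bond, C3-O5 rises to a double bond, O6-C7 drops to a single bond and C1-C3 drops to a single bond.

The forecaster pictured silicon bound to both oxygens at once in the transition state. The forecaster reasoned that silicon would tolerate such bridging and that a silyl group with only hydrogens on it would meet no hindrance. The forecaster expected the electron withdrawal of the trifluoroacetyl group on C1 to stabilize the partially anionic oxygens at the transition state and to keep the barrier down. For the energy of the whole step, the forecaster reasoned that reactant and product were close to mirror images. It reasoned that the two differed only in whether the enol carbon carried methyl or ethyl. It judged that an ethyl group would be a marginally better donor. The forecaster concluded that the step would be almost thermoneutral and very slightly uphill.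

How high is the saddle point? What follows is electronic energy at ωB97M-V/def2-TZVP on geometries from B3LYP-D3(BJ)/def2-SVP in the gas phase wherever nothing else is named, with each barrier counted from the reactant at its lowest located minimum. The calculation finds a 3.5 kcal/mol barrier in electronic energy above the reactant at its lowest located minimum at ωB97M-V/def2-TZVP//B3LYP-D3(BJ)/def2-SVP in the gas phase. The blind forecast of 19.0 kcal/mol for the barrier in electronic energy above the reactant at its lowest located minimum at ωB97M-V/def2-TZVP//B3LYP-D3(BJ)/def2-SVP in the gas phase was 15.5 kcal/mol too high.

The same saddle point can be quoted in other kinds of energy. The first of these is a 3.4 kcal/mol barrier in electronic energy with zero-point energy above the reactant at its lowest located minimum at ωB97M-V/def2-TZVP//B3LYP-D3(BJ)/def2-SVP in the gas phase. Enthalpy gives a 2.9 kcal/mol barrier in enthalpy above the reactant at its lowest located minimum at ωB97M-V/def2-TZVP//B3LYP-D3(BJ)/def2-SVP in the gas phase. The free energy of activation is the free-energy difference between the transition state and the reactant, the quantity that transition-state theory relates to a rate constant. The harmonic treatment yields a 4.3 kcal/mol barrier in free energy (harmonic, 1 atm) above the reactant at its lowest located minimum at ωB97M-V/def2-TZVP//B3LYP-D3(BJ)/def2-SVP in the gas phase. A change of standard state brings a 4.3 kcal/mol barrier in free energy (harmonic, 1 M) above the reactant at its lowest located minimum at ωB97M-V/def2-TZVP//B3LYP-D3(BJ)/def2-SVP in the gas phase. The treatment of the low modes gives a 3.9 kcal/mol barrier in free energy (low modes after Grimme, 1 atm) above the reactant at its lowest located minimum at ωB97M-V/def2-TZVP//B3LYP-D3(BJ)/def2-SVP in the gas phase. With the standard state changed there too, the figure is a 3.9 kcal/mol barrier in free energy (low modes after Grimme, 1 M) above the reactant at its lowest located minimum at ωB97M-V/def2-TZVP//B3LYP-D3(BJ)/def2-SVP in the gas phase.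

The count also has a second starting point. From it the calculation has a 3.5 kcal/mol barrier in electronic energy above the minimum at the reactant end of the path at ωB97M-V/def2-TZVP//B3LYP-D3(BJ)/def2-SVP in the gas phase.

What remains is where the step leads. The step has a reaction energy of -0.9 kcal/mol in electronic energy between the minima at the two ends of the path at ωB97M-V/def2-TZVP//B3LYP-D3(BJ)/def2-SVP in the gas phase. It also has a reaction energy of -0.9 kcal/mol in electronic energy between the minima at the two ends of the path at B3LYP-D3(BJ)/def2-SVP in the gas phase. The step shows a reaction energy of -0.9 kcal/mol in electronic energy between the separate, relaxed molecules of the two sides at ωB97M-V/def2-TZVP//B3LYP-D3(BJ)/def2-SVP in the gas phase. The blind forecast of 0.5 kcal/mol for the reaction energy in electronic energy between the separate, relaxed molecules of the two sides at ωB97M-V/def2-TZVP//B3LYP-D3(BJ)/def2-SVP in the gas phase was 1.4 kcal/mol too high, which counts as a hit.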